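A: Which of the two new bonds is the shorter one at the transition state of this step?

B: Show me the structures first.

A: Here is the reaction as drawn: `c1c(occ1)-c1cn([C@@H]2O[C@H](CO)[C@@](O)([C@H]2O)[C:1]#[CH:3])c2c1c(ncn2)N.[N+:7](=[N:9]c1ccc(cc1)OC)=[N-:8]>>C([C@H]1O[C@H]([C@H](O)[C@@]1(O)[c:1]1[cH:3][n:8][n:7][n:9]1-c1ccc(OC)cc1)n1c2c(c(N)ncn2)c(-c2ccco2)c1)O`.

B: What class of step is that?

A: The reaction is a cycloaddition of an azide to a terminal alkyne that gives the 1,5-triazole.

B: Which bonds have to form, and between which atoms?

A: C3-N8 forms between the terminal alkyne carbon and the outer end of the azide. C1-N9 forms between the inner alkyne carbon and the nitrogen that bears the anisyl ring. The product holds a new five-membered ring.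

B: What sits on the reacting atoms?

A: C3 carries only hydrogen. C1 carries a carbon of the sugar ring, and that carbon bears a hydroxyl group. N9 carries the anisyl ring, and N8 is the bare end of the azide.

B: The two carbons are unlike, and the two nitrogens are unlike. Do those unequal ends give two bonds of unequal length at the saddle point?

B: How do we put energies on all this?

A: Energies and structures stem from a neural network potential, OrbMol v2. The potential stands in for ωB97M-V/def2-TZVPD. A small network taught on similar steps at the potential's target DFT level corrected geometries and energies alike. Here barriers are counted from the partners' complex, in gas-phase electronic energy.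

A: They do: C1-N9 in the transition state, 2.21 Å, is longer than C3-N8, 2.03 Å.

B: What does the product side show for the same two bonds?

A: That picture has C3-N8 at 1.36 Å at the product end and C1-N9 at 1.36 Å at the product end of the path.

B: What do the electrons do at the transition state, in the new bonds and in the old ones?

A: The charges and the Wiberg bond orders come from GFN2-xTB. The new bonds show C3-N8 with a bond order of 0.33 in the transition state and C1-N9 with a bond order of 0.23. The alkyne unit shows C3-C1 with a bond order of 2.55. The azide shows N9-N7 with a bond order of 1.47 and N7-N8 with a bond order of 2.03.

B: How high is the barrier?

A: The calculation finds a 25.1 kcal/mol barrier. The start is one located arrangement of the partners, in one conformer, which need not be the lowest.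

B: And what about the energy of the product side?

A: The step comes with a reaction energy of -64.6 kcal/mol, between the minima at either end.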